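`[CH:1]#[N+:8][O-:3].COC[C:5](C(F)F)=[O:6]>>COC[C@@:5]1(C(F)F)[O:3][N:8]=[CH:1][O:6]1`

`Cl[C:1]#[N+:8][O-:3].COC[C:5](C(F)F)=[O:6]>>COC[C@@:5]1(C(F)F)[O:3][N:8]=[C:1](Cl)[O:6]1`

As drawn, from left to right, either reaction is a 1,3-dipolar cycloaddition of a nitrile oxide to a carbonyl group.

Same in both the hydrogen member and the chloro member: the ketone. Its carbonyl carbon C5 is double-bonded to O6 and carries a methoxymethyl group and a difluoromethyl group; neither of those two groups takes part in the bond changes. Also the same in both: the nitrile oxide chain C1-N8-O3, with C1 triple-bonded to N8, a formal plus charge on N8 and a formal minus charge on O3. Two bonds form: C1-O6 and O3-C5. As drawn, no bond breaks outright. C1-N8 drops to a double bond and O6-C5 drops to a single bond. The one change between the members is the group on C1: a hydrogen atom in the hydrogen member, a chlorine atom in the chloro member. That group sits directly on a reacting atom, C1, which gains the new bond to O6, and it stays there in the product. Each product is a neutral five-membered ring of C5, O3, N8, C1 and O6, with N8 double-bonded to C1. C5 is now a ring carbon bonded to both oxygens, and it still holds the methoxymethyl and difluoromethyl groups.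

The kind of energy and the medium stay the same throughout: electronic energy, in the gas phase; at 1.0 kcal/mol or less a gap counts as too close to call; either member's barrier starts from the separated molecules; each structure is the one optimised at B3LYP-D3(BJ)/def2-SVP, whatever the level of its energy. The barriers at M06-2X/def2-TZVP are 15.3 kcal/mol for the hydrogen member and 10.4 kcal/mol for the chloro member: the two lie 4.9 kcal/mol apart, and the chloro member has the lower barrier. The hydrogen member's barrier stands at 12.8 kcal/mol and the chloro member's at 6.8 kcal/mol at ωB97M-V/def2-TZVP: the chloro member has the lower one, by 6.0 kcal/mol. The hydrogen member's barrier moves by -2.5 kcal/mol from M06-2X/def2-TZVP to ωB97M-V/def2-TZVP, the chloro member's by -3.6 kcal/mol; the gap, the chloro member's barrier less the hydrogen member's, goes from -4.9 kcal/mol to -6.0 kcal/mol: a move of 1.1 kcal/mol. Across 41 counted pairs of 41 reactions in this class, the median size of a barrier's move is 3.0 kcal/mol, that of a gap's move 0.7 kcal/mol; 0.8 kcal/mol or less holds for eight of ten gaps; counted over the 33 pairs whose gap is called at M06-2X/def2-TZVP: the same order at ωB97M-V/def2-TZVP in 33, the other order in none, too close to call in none; the count holds this pair too. Turning to a further pair of the class, what the gap is at M06-2X/def2-TZVP serves as the estimate at ωB97M-V/def2-TZVP, and 0.8 kcal/mol is what eight of ten keep within; the barriers themselves move at least twice as far: 3.0 kcal/mol in the median against 0.7 kcal/mol; how true either level is lies outside these numbers. Worked on this pair: a move of 1.1 kcal/mol, beyond the 0.8 kcal/mol that eight of ten keep; the pair's order holds: the chloro member has the lower barrier at M06-2X/def2-TZVP and at ωB97M-V/def2-TZVP.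

How often such an estimate holds was counted on some computed cases of the class; for further cases it may hold less often.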